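Picture the forecaster's first thought on seeing `CC1C[C:5](=O)[CH:8](C)[CH2:2][C:6]1=O>>C[CH:8]=[CH2:2].CC1C[C:5](=O)[C:6]1=O`: the forecaster reasoned that this is a six-membered ring with two carbonyl groups falling apart into a four-membered ring and an alkene. You can check the bookkeeping on the drawing yourself. The reactant is `CC1C[C:5](=O)[CH:8](C)[CH2:2][C:6]1=O`. The carbonyl carbons are C5 and C6. C8 carries a methyl group and is bonded to C5, and C2 is a methylene bonded to C6. In the products C6-C5 forms, C8-C5 breaks, C2-C6 breaks, and C8-C2 rises to a double bond in propene, `C[CH:8]=[CH2:2]`, beside the small ring `CC1C[C:5](=O)[C:6]1=O`. The four reacting atoms make a ring of four at the saddle point.

What did the forecaster make of that four-membered array? The forecaster judged that swapping two single bonds for one single bond and one pi bond in a four-centre exchange should be intrinsically costly. It reasoned that the carbonyl groups would help somewhat, since radical-like character at C5 and C6 could spread onto the oxygens. From this the forecaster expected a barrier above that of an ordinary pericyclic step. And the position of the saddle point? The forecaster thought the product side would be uphill, because a small ring with two adjacent carbonyls would replace a comfortable six-membered one. With such a step the forecaster expected a late transition state. It expected the new C6-C5 contact to be fairly short there and C8-C5 to be considerably stretched. The forecaster argued that the methyl group on C8 should ease the loss of C8-C5.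

Now to the calculation, geometry first. The saddle point shows 1.81 Å for C6-C5 and 2.29 Å for C8-C5 and 1.77 Å for C2-C6 at the transition state. How far has each bond changed there? A word on terms: by bond order is meant the Wiberg bond order in the IAO basis, by charge the IAO charge, at B3LYP-D3(BJ)/def2-SVP on the data set's geometries. On the two breaking bonds: C8-C5 has made 81% of its change in bond order at the transition state, and C2-C6 has made 37% of its change in bond order. For the forming bond, C6-C5 has made 63% of its change in bond order. The alkene bond in the making appears as C8-C2 with a bond order of 1.23. On the whole, the three forming and breaking bonds have made 60% of their change in bond order on average.

How high is all this? A convention is needed at this point: energies are given in electronic energy at B3LYP-D3/TZVP in the gas phase, unless something else is named, and a barrier is counted from the reactant as the data set optimised it on its own. The RGD1 data set reports no path followed from this saddle point at a DFT level; it assigned the saddle point to this reaction with a trained classifier; the energies, at B3LYP-D3/TZVP, are the set's own, and the bond orders and charges are ours, at B3LYP-D3(BJ)/def2-SVP on the set's geometries. The calculation gives a barrier in electronic energy at B3LYP-D3/TZVP in the gas phase (above the reactant as the data set optimised it on its own) that comes to 88.4 kcal/mol. For the two sides it gives a reaction energy in electronic energy at B3LYP-D3/TZVP in the gas phase (between the molecules of the two sides, each as the data set optimised it on its own) that comes to 49.1 kcal/mol. For the way back it gives a 39.3 kcal/mol reverse barrier in electronic energy at B3LYP-D3/TZVP in the gas phase (above the separate products, each as the data set optimised it on its own).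

Now you can go through the verdicts one at a time. On the height: the blind forecast of 75.0 kcal/mol for the barrier in electronic energy at B3LYP-D3/TZVP in the gas phase (above the reactant as the data set optimised it on its own) was 13.4 kcal/mol too low. On the position of the saddle point: the blind forecast that the transition state would be late holds: the saddle point is late. On the forming bond: the blind forecast of 2.02 Å for C6-C5 at the transition state was 0.21 Å too long. On the breaking bond next to the methyl group: the forecast of 2.28 Å for C8-C5 was 0.01 Å too short, which counts as a hit.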